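What can be read off the drawing before anything is computed? The reaction as drawn for the ethyl member is `CC[c:2]1o[cH:1][cH:9][cH:5]1.FC(F)[CH:3]=[O:4]>>CC[C@@:2]12O[C@@H:1]([CH:9]=[CH:5]1)[C@H:3](C(F)F)[O:4]2`. The acetamido member has the same aldehyde and carries its group on the ring partner `CC(=O)N[c:2]1[cH:5][cH:9][cH:1]o1`. In both rings the oxygen joins C1 and C2, and C9 and C5 complete the ring. C1 bears a hydrogen, and C2 bears the group that varies. C3 is the aldehyde carbon with its difluoromethyl group, and O4 is the aldehyde oxygen. Two bonds form, C1-C3 and C2-O4, while C3-O4, C1-C9 and C2-C5 drop to single bonds and C9-C5 rises to a double bond. The varied group therefore stands directly on an atom that takes a new bond.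

What should that one change do? The forecaster reasoned that C1-C3 would form with C2 still waiting for O4, leaving positive charge at C2. It thought the ethyl group would offer only weak donation at that carbon. It reasoned that the nitrogen lone pair of the acetamido group would donate far more strongly. The forecaster expected the acetamido member to have the lower barrier, and it guessed the size of that gap too.

The setting, unless another is named: electronic energy, ωB97M-V/def2-TZVP//B3LYP-D3(BJ)/def2-SVP, the gas phase, with a barrier measured from the separated molecules. The blind forecast that the acetamido member would have the lower barrier holds: the barrier in electronic energy above the separated molecules at ωB97M-V/def2-TZVP//B3LYP-D3(BJ)/def2-SVP in the gas phase for the acetamido member, 11.0 kcal/mol, is lower than that for the ethyl member, 14.3 kcal/mol. As to the size of the gap, the blind forecast of 2.5 kcal/mol for the gap by which the acetamido member would lie below the other, both barriers taken in electronic energy above the separated molecules at ωB97M-V/def2-TZVP//B3LYP-D3(BJ)/def2-SVP in the gas phase, came out 0.8 kcal/mol too small, which counts as a hit. In the calculation, the barrier in electronic energy above the separated molecules at ωB97M-V/def2-TZVP//B3LYP-D3(BJ)/def2-SVP in the gas phase of the acetamido member lies 3.3 kcal/mol below that of the ethyl member.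

What do the two transition states look like? By bond order is meant the Wiberg bond order in the IAO basis, by charge the IAO charge, at B3LYP-D3(BJ)/def2-SVP. The bond to ask about is C2-O4, which closes on the carbon bearing the group. For this bond, C2-O4 at the transition state of the acetamido member, 2.16 Å, is longer than that bond at the transition state of the ethyl member, 2.08 Å. And what of C1-C3, at the carbon with the hydrogen? C1-C3 at the transition state of the acetamido member, 1.81 Å, is shorter than that bond at the transition state of the ethyl member, 1.86 Å.

How far has each bond come within its own member? At the transition state of the ethyl member, C2-O4 is less advanced than C1-C3, and at the transition state of the acetamido member, C2-O4 is less advanced than C1-C3. Where on the path does each saddle point stand? The transition state is central in both members.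

What do the reacting atoms carry? The two members are about the same in the charge on C1 and the charge on C3, all at the transition state. For the atoms of the closing bond, the charge on C2 at the transition state of the ethyl member, 0.32 e, is more negative than that at the transition state of the acetamido member, 0.40 e, and the charge on O4 at the transition state of the acetamido member, -0.55 e, is more negative than that at the transition state of the ethyl member, -0.51 e.

Where does the step end? The reaction energy in electronic energy between the separate, relaxed molecules of the two sides at ωB97M-V/def2-TZVP//B3LYP-D3(BJ)/def2-SVP in the gas phase for the ethyl member, -8.3 kcal/mol, and that for the acetamido member, -8.9 kcal/mol, are about the same. The geometry's own functional offers a second reading of both barriers: the barrier in electronic energy above the separated molecules at B3LYP-D3(BJ)/def2-SVP in the gas phase for the ethyl member, 12.1 kcal/mol, is higher than that for the acetamido member, 8.7 kcal/mol.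

Does the barrier go with the C2-O4 distance at the transition state in this pair?

In this pair the lower barrier in electronic energy above the separated molecules at ωB97M-V/def2-TZVP//B3LYP-D3(BJ)/def2-SVP in the gas phase goes with the longer C2-O4 distance at the transition state.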